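Bonds to make and break in `C[C:3]1=[CH:6][CH:12]=[C:7](c2ccco2)[CH2:13][CH2:8]1.[CH2:9]=[CH2:4]>>C[c:3]1[cH:6][cH:12][c:7](-c2ccco2)[cH:13][cH:8]1.[CH3:9][CH3:4]`: H13-C9 and H8-C4 form, H13-C13 and C8-H8 break. As drawn, from left to right, this step is a transfer of two hydrogens from a dihydroarene to an alkene, drawn as one step. The left side has two molecules. `C[C:3]1=[CH:6][CH:12]=[C:7](c2ccco2)[CH2:13][CH2:8]1` is a six-membered carbon ring with C3, C6, C12, C7, C13 and C8 in sequence, closed by the C8-C3 bond. C3-C6 and C12-C7 are drawn double, and C6-C12 joins them: a conjugated diene inside the ring. C3 bears a methyl group, and C7 bears a furan ring, attached through the furan carbon next to oxygen. C13 and C8 are the two ring methylene carbons, bonded to each other; each has one hydrogen that moves and one that stays. The second molecule, `[CH2:9]=[CH2:4]`, is ethene, with C9 and C4 double-bonded and two hydrogens on each. On the right, `C[c:3]1[cH:6][cH:12][c:7](-c2ccco2)[cH:13][cH:8]1` has a benzene ring in place of the diene ring, with the methyl group and the furan ring opposite each other on it and one hydrogen each on C13 and C8. H13 passes from C13 to C9, and H8 passes from C8 to C4. C9-C4 drops to a single bond, and the second product is ethane, `CC`. The energies are electronic, in the gas phase; one set of geometries, optimised at B3LYP-D3(BJ)/def2-SVP, serves both levels; each reaction energy is taken between the separate, relaxed molecules of the two sides. This step's reaction energy is -37.0 kcal/mol at M06-2X/def2-TZVP and -36.4 kcal/mol at ωB97M-V/def2-TZVP: the reaction energy shifts by +0.6 kcal/mol. Over 50 counted steps of this class, the median shift is +0.6 kcal/mol and eight of ten fall between +0.4 kcal/mol and +0.9 kcal/mol; this step, one of those counted, lies inside that span. For a further step of this class, the estimate of the reaction energy at ωB97M-V/def2-TZVP is the value at M06-2X/def2-TZVP plus 0.6 kcal/mol, give or take 0.3 kcal/mol, that span's farthest reach from its median; the margin tells how well the one level can stand in for the other in this class, not how accurate either is. On this step -37.0 kcal/mol plus 0.6 kcal/mol gives -36.4 kcal/mol, which is the value computed at ωB97M-V/def2-TZVP to the tenth; taken over unchanged, the value at M06-2X/def2-TZVP would lie 0.6 kcal/mol from the one at ωB97M-V/def2-TZVP.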